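One azide, one alkyne, and two ways to put them together. The starting structures are `C[N:1]=[N+:8]=[N-:3]` and `c1cncc(C[C:4]#[CH:6])c1`, and they are the same for both paths. In the azide, N1 carries the methyl group, N8 stands in the middle of the nitrogen chain and N3 is the free end. In the alkyne, C4 carries the methylene link to the pyridine ring and C6 carries a hydrogen. A ring closes when the two ends of the azide bond to the two carbons of the triple bond, and that ring holds five atoms: N1, N8, N3, C6 and C4. The difference between the paths lies in which nitrogen lands on which carbon.

The substituted carbon at substituted nitrogen path makes N1-C4 and N3-C6: `C[N:1]=[N+:8]=[N-:3].c1cncc(C[C:4]#[CH:6])c1>>C[n:1]1[n:8][n:3][cH:6][c:4]1Cc1cccnc1`. It ends at `C[n:1]1[n:8][n:3][cH:6][c:4]1Cc1cccnc1`, with the side chain on the ring carbon next to the methylated nitrogen. The substituted carbon at terminal nitrogen path makes N1-C6 and N3-C4: `C[N:1]=[N+:8]=[N-:3].c1cncc(C[C:4]#[CH:6])c1>>C[n:1]1[n:8][n:3][c:4](Cc2cccnc2)[cH:6]1`. It ends at `C[n:1]1[cH:6][c:4](Cc2cccnc2)[n:3][n:8]1`, with the side chain on the ring carbon next to N3. Two bonds form on each path, and none is drawn as breaking.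

To judge the new bonds along the way, bond orders are Wiberg bond orders in the IAO basis, at B3LYP-D3(BJ)/def2-SVP. How far have they come at each transition state? On either path, does one new bond run in front of its partner? How high is each barrier? And which path comes out favoured, if either?

Take the substituted carbon at substituted nitrogen path to its transition state, where a ring of five reacting atoms is taking shape. In the optimised structure, N1-C4 stands at 20% of its change in bond order at the transition state of the substituted carbon at substituted nitrogen path, and N3-C6 stands at 24% of its change in bond order. Taking N1-C4 and N3-C6 as a pair, the two forming bonds have made 22% of their change in bond order on average.

Now the other pairing, also through a ring of five reacting atoms. Here N1-C6 stands at 22% of its change in bond order at the transition state of the substituted carbon at terminal nitrogen path, and N3-C4 stands at 21% of its change in bond order. Taking N1-C6 and N3-C4 as a pair, the two forming bonds have made 22% of their change in bond order on average.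

Next comes the height of each path. Unless something else is named, an energy here is an electronic energy at ωB97M-V/def2-TZVP on geometries from B3LYP-D3(BJ)/def2-SVP in the gas phase and a barrier is counted from the separated molecules. Setting one transition state beside the other, going from the substituted carbon at substituted nitrogen path to the substituted carbon at terminal nitrogen path raises the barrier in electronic energy above the separated molecules at ωB97M-V/def2-TZVP//B3LYP-D3(BJ)/def2-SVP in the gas phase by 1.7 kcal/mol, from 18.1 kcal/mol to 19.8 kcal/mol. With those two barriers in view, the substituted carbon at substituted nitrogen path is favoured over the substituted carbon at terminal nitrogen path, of the paths computed.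

What sets the two transition states apart? Is one of them further along than the other? For the forming bonds of each path, the mean share of their change in bond order that the two forming bonds have made at the transition state of the substituted carbon at substituted nitrogen path, 22%, and that at the transition state of the substituted carbon at terminal nitrogen path, 22%, are about the same. And where do they stand on the whole path? The transition state is early in both paths. Does either pair of bonds grow out of step? At the transition state of the substituted carbon at substituted nitrogen path, N3-C6 and N1-C4 are about equally far along, and at the transition state of the substituted carbon at terminal nitrogen path, N1-C6 and N3-C4 are about equally far along. As a single measure of that balance, the synchronicity at the transition state of the substituted carbon at terminal nitrogen path, 0.97, is larger than that at the transition state of the substituted carbon at substituted nitrogen path, 0.91.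

Then the products. Both carry the methyl group on a ring nitrogen and the pyridine side chain on a ring carbon, and the position of the side chain is what differs. How do the two reaction energies compare? The reaction energy in electronic energy between the separate, relaxed molecules of the two sides at ωB97M-V/def2-TZVP//B3LYP-D3(BJ)/def2-SVP in the gas phase on the substituted carbon at substituted nitrogen path, -76.6 kcal/mol, and that on the substituted carbon at terminal nitrogen path, -76.4 kcal/mol, are about the same. A second pair of barriers comes from the calculation that made the geometries, and there the barrier in electronic energy above the separated molecules at B3LYP-D3(BJ)/def2-SVP in the gas phase on the substituted carbon at terminal nitrogen path, 14.3 kcal/mol, is higher than that on the substituted carbon at substituted nitrogen path, 12.0 kcal/mol.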